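The structure under study is `Fc1ccc(-c2cc[n:6][c:1]3c2cc[n+:8]([O-:10])[c:7]3-[c:5]2[c:2]([O:11][CH3:3])[cH:12]cc[cH:4]2)c(F)c1`. At the far end of the drawing, a benzene ring carries two fluorine atoms, one beside its point of attachment and one opposite it. A single bond joins that ring to a bicyclic core of two fused pyridine rings. The first ring of the core contains N6, which is bonded to the fusion atom C1. The second ring contains N8, and its atom C7 is bonded to both N8 and C1. From C7, the single bond C5-C7 leads to a second benzene ring, the last part of the drawing. Start and end are drawn alike, and no bond forms or breaks. What happens here is a biaryl-type turn through the plane. Around C5-C7, C4 bears a hydrogen, C2 bears a methoxy group, N8 bears an N-oxide oxygen and C1 belongs to a fused ring. The source of both energies and geometries is OrbMol v2, which is a neural network potential. The drawing leaves the shape open. How far do the two rings lie out of one plane at each stage? Which atoms meet on the way through, and how far apart do they stay? Does the bond C5-C7 itself stretch? Which other bond turns along with it? What energy does the passage demand in each direction? The twist of one ring against the other is about 65° in the starting form, 7° at the top of the barrier and about 80° in the final form. At the top of the barrier C2 faces N8 and C4 faces C1. At the top of the barrier, where C2 meets N8, H3···O10 is down to 2.42 Å. Where C4 passes C1, the nearest approach is H4···N6 at 2.04 Å. In the starting form C5-C7 is 1.48 Å, at the top of the barrier 1.50 Å, in the final form 1.48 Å. The potential imitates ωB97M-V in def2-TZVPD. A turn about O11-C2 comes with the motion. Barriers start from the starting form, as gas-phase electronic energy, where nothing else is named. Passage over the top requires a barrier of 28.3 kcal/mol in electronic energy. The barrier belongs to one initial conformer. Thermal corrections give a free energy barrier of 28.6 kcal/mol at 298 K (Grimme's treatment of low modes). Counted from the start, the final form is 3.0 kcal/mol higher in electronic energy, and in free energy at 298 K, the end minus the start is 2.2 kcal/mol. The profile also holds a return barrier of 25.3 kcal/mol in electronic energy. A second flat form, C2 beside C1, was left out.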